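A: The forecaster thought first of the two ends of a single chain. The step as drawn: `F/[CH:6]=[CH:8]/[CH:9]=[CH:7]/CCCC[CH:2]=[CH2:5]>>F[C@H:6]1[CH2:5][C@@H:2]2CCCC[C@H:7]2[CH:9]=[CH:8]1`.

B: What sits at those ends?

A: One end is a terminal alkene, C2 and C5, with C5 as the methylene end. The other end is a diene that runs through C7, C9, C8 and C6, and C6 carries the fluorine. Four methylene groups link C2 to C7.

B: Which bonds have to change?

A: Two bonds form, C7-C2 and C6-C5. C2-C5 drops to a single bond, C7-C9 and C8-C6 each drop to a single bond, and C9-C8 rises to a double bond. The drawn product, `F[C@@H]1C=C[C@@H]2CCCC[C@H]2C1`, has two six-membered rings sharing one bond. The step drawn here, read from left to right, is an intramolecular Diels-Alder reaction.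

B: Take the height first. How did the forecaster reason, with only those structures in hand?

A: The forecaster reasoned that neither partner carried a strongly polarizing group. The fluorine on C6 should lower the barrier only marginally. The forecaster thought the tether would cost conformational freedom. A trans fusion would ask the chain for a fold that could be reached at some price. The forecaster concluded that the barrier should stand somewhat above that of a typical case between two separate molecules.

B: And the two forming bonds? Would they be equal?

A: The forecaster expected a slight difference. The forecaster reasoned that the chain would pull C7 and C2 toward each other, so C7-C2 should be the shorter bond of the two. The forecaster expected C6-C5 to be slightly longer.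

B: What look did that give the transition state?

A: The forecaster concluded that the transition state would be central.

B: Now the calculation, height first.

A: Energies are given in electronic energy at PBE0-D3(BJ)/def2-SVP//B3LYP-D3(BJ)/def2-SVP in the gas phase and a barrier is counted from the reactant at its lowest located minimum, unless something else is named. For this step the calculation arrives at a barrier that comes to 18.1 kcal/mol in electronic energy above the reactant at its lowest located minimum at PBE0-D3(BJ)/def2-SVP//B3LYP-D3(BJ)/def2-SVP in the gas phase. The blind forecast of 23.5 kcal/mol for the barrier in electronic energy above the reactant at its lowest located minimum at PBE0-D3(BJ)/def2-SVP//B3LYP-D3(BJ)/def2-SVP in the gas phase turned out 5.4 kcal/mol too high.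

B: And the energy of the whole step?

A: The step as a whole comes with a reaction energy that comes to -52.6 kcal/mol in electronic energy between the reactant and the product, each at its lowest located minimum at PBE0-D3(BJ)/def2-SVP//B3LYP-D3(BJ)/def2-SVP in the gas phase.

B: Now the distances, one bond at a time.

A: The optimised structure has C7-C2 measuring 2.32 Å at the transition state. The forecast of 2.20 Å for C7-C2 turned out 0.12 Å too short, which counts as a hit.

B: The second bond?

A: The same geometry shows C6-C5 measuring 2.23 Å. The forecast of 2.30 Å for C6-C5 turned out 0.07 Å too long, which counts as a hit. C6-C5 at the transition state, 2.23 Å, is shorter than C7-C2, 2.32 Å. The forecast that C7-C2 would be the shorter bond of the two does not hold.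

B: Where do those two bonds end up?

A: The path closes with C7-C2 measuring 1.54 Å at the product end of the path and C6-C5 measuring 1.52 Å.

B: Lengths are one measure. What of the electrons?

A: The bond orders are of Wiberg's kind, in the IAO basis and the charges are IAO charges, at B3LYP-D3(BJ)/def2-SVP. At the fluorine-bearing end the path shows a charge of 0.15 e on C6 at the reactant end of the path and a charge of 0.17 e on C6 at the transition state. At the methylene end it shows a charge of -0.31 e on C5 at the reactant end of the path and a charge of -0.30 e on C5 at the transition state. The tethered carbons come next, with a charge of -0.12 e on C7 at the reactant end of the path and a charge of -0.11 e on C7 at the transition state. Its partner has a charge of -0.11 e on C2 at the reactant end of the path and a charge of -0.13 e on C2 at the transition state.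

B: And the bond orders at the transition state?

A: The forming bonds stand at a bond order of 0.31 for C7-C2 and a bond order of 0.34 for C6-C5. Around the diene the transition state has a bond order of 1.52 for C7-C9, a bond order of 1.47 for C8-C6 and a bond order of 1.36 for C9-C8. The alkene carbons share a bond order of 1.55 for C2-C5.

B: How far along is each forming bond?

A: C7-C2 has made 31% of its change in bond order, and C6-C5 has made 34% of its change in bond order. C6-C5 and C7-C2 are about equally far along at the transition state.

B: And the path as a whole?

A: The path has a single stage. The two forming bonds have made 33% of their change in bond order on average at the transition state. The blind forecast that the transition state would be central does not hold: the transition state is early. On the same geometries the more reliable ωB97M-V/def2-TZVP gives this step a barrier of 25.6 kcal/mol and a reaction energy of -46.3 kcal/mol.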